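Let us put both formates on the board, `C[Si](C)(C)O[CH2:9][CH2:8][O:3][CH:5]=[O:1]` and `COC(=O)c1ccc([CH2:9][CH2:8][O:3][CH:5]=[O:1])cc1`. Each holds a two-carbon link. C9 bears H9 and the group we vary, trimethylsiloxy in one molecule and 4-(methoxycarbonyl)phenyl in the other. C8 bears O3, O3 is joined to C5, and C5 carries the carbonyl oxygen O1. Everything else on the link is the same in both.

We write out the trimethylsiloxy case with its labels: `C[Si](C)(C)O[CH2:9][CH2:8][O:3][CH:5]=[O:1]>>C[Si](C)(C)O[CH:9]=[CH2:8].[O:3]=[CH:5][OH:1]`. Reading across, H9-O1 forms, H9-C9 breaks and C8-O3 breaks. C9-C8 rises to a double bond, O3-C5 rises to a double bond and C5-O1 drops to a single bond, and formic acid comes away. The reacting atoms form a ring of six atoms at the transition state. The group we vary stands directly on C9, an atom that gives up its bond to H9.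

What might a group in that position do? Before any number, we hear the forecaster, who saw only the structures. The forecaster reasoned that H9 would move with protic character and that C9 would take on partial negative charge. It argued that the aryl ring would weaken the benzylic carbon-hydrogen bond and conjugate with the developing double bond. The forecaster argued that the ester on the ring should draw density away from C9. The oxygen of the trimethylsiloxy group was thought to repel that charge with its lone pair. It reasoned that this oxygen would offer no comparable delocalization. The forecaster expected the 4-(methoxycarbonyl)phenyl member to have the lower barrier, and it guessed a definite gap between the two.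

The level is ωB97M-V/def2-TZVP//B3LYP-D3(BJ)/def2-SVP in the gas phase and the energies are given in electronic energy, unless something else is named; a barrier is counted from the reactant at its lowest located minimum. The blind forecast that the 4-(methoxycarbonyl)phenyl member would have the lower barrier holds: the barrier in electronic energy above the reactant at its lowest located minimum at ωB97M-V/def2-TZVP//B3LYP-D3(BJ)/def2-SVP in the gas phase for the 4-(methoxycarbonyl)phenyl member, 49.8 kcal/mol, is lower than that for the trimethylsiloxy member, 57.0 kcal/mol. Between the two members, the barrier in electronic energy above the reactant at its lowest located minimum at ωB97M-V/def2-TZVP//B3LYP-D3(BJ)/def2-SVP in the gas phase of the trimethylsiloxy member lies 7.2 kcal/mol above that of the 4-(methoxycarbonyl)phenyl member. On the size of that gap, the blind forecast of 3.0 kcal/mol for the gap by which the 4-(methoxycarbonyl)phenyl member would lie below the other, both barriers taken in electronic energy above the reactant at its lowest located minimum at ωB97M-V/def2-TZVP//B3LYP-D3(BJ)/def2-SVP in the gas phase, came out 4.2 kcal/mol too small.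

Now we set the two transition states beside each other. The bond orders are of Wiberg's kind, in the IAO basis, at B3LYP-D3(BJ)/def2-SVP. The transition state is central in both members.

We begin at the carbon that carries the group we changed, with H9-C9. The share of its change in bond order that H9-C9 has made at the transition state of the trimethylsiloxy member, 49%, is smaller than that at the transition state of the 4-(methoxycarbonyl)phenyl member, 58%. Next we follow the hydrogen to where it lands, on O1. The share of its change in bond order that H9-O1 has made at the transition state of the trimethylsiloxy member, 42%, is smaller than that at the transition state of the 4-(methoxycarbonyl)phenyl member, 52%. That leaves C8-O3, on the neighbouring carbon. The share of its change in bond order that C8-O3 has made at the transition state of the 4-(methoxycarbonyl)phenyl member, 52%, is smaller than that at the transition state of the trimethylsiloxy member, 62%. Within the 4-(methoxycarbonyl)phenyl member, C8-O3 and H9-O1 are about equally far along at the transition state of the 4-(methoxycarbonyl)phenyl member.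

Now we look at all three bonds at once. The mean share of their change in bond order that the three forming and breaking bonds have made at the transition state of the 4-(methoxycarbonyl)phenyl member, 54%, and that at the transition state of the trimethylsiloxy member, 51%, are about the same. How evenly do they change? The synchronicity at the transition state of the 4-(methoxycarbonyl)phenyl member, 0.96, is larger than that at the transition state of the trimethylsiloxy member, 0.89.

And where does the step end? The reaction energy in electronic energy between the separate, relaxed molecules of the two sides at ωB97M-V/def2-TZVP//B3LYP-D3(BJ)/def2-SVP in the gas phase for the trimethylsiloxy member, 13.8 kcal/mol, is lower than that for the 4-(methoxycarbonyl)phenyl member, 16.2 kcal/mol.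

We close the board with a second pair of barriers: the barrier in electronic energy above the reactant at its lowest located minimum at B3LYP-D3(BJ)/def2-SVP in the gas phase for the trimethylsiloxy member, 52.1 kcal/mol, is higher than that for the 4-(methoxycarbonyl)phenyl member, 45.1 kcal/mol.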